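Bonds to make and break, read straight off `N#Cc1ccc([N:8]=[N+:3]=[N-:4])cc1.CO[CH:2]=[CH2:1]>>CO[C@H:2]1[N:8](c2ccc(C#N)cc2)[N:3]=[N:4][CH2:1]1`: N8-C2 forms and N4-C1 forms. Nothing is drawn as broken. C2-C1 drops to a single bond. N8-N3 drops to a single bond. On the alkene side, C2 carries the methoxy group and C1 is the methylene end. On the azide side, N8 carries the ring with the cyano group, N3 sits in the middle and N4 stands at the end of the chain. I close the chain N8, N3, N4, C1, C2 and get a five-membered ring in the product. As drawn, from left to right, this step is a 1,3-dipolar cycloaddition of an azide to an alkene. At the saddle point the reacting atoms form a ring of five atoms.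

Now the energy. I have one set of structures: the saddle point and the minima on both sides were optimised at B3LYP-D3(BJ)/def2-SVP, and every other level is a single point on those geometries. The setting, unless another is named: electronic energy, B3LYP-D3(BJ)/def2-SVP, the gas phase, with a barrier measured from the separated molecules. How high is the barrier at each level? How far does each level stand from the geometry's own? What does the reaction energy come to?

I take the shifts one at a time, each counted from the geometry's own level. I begin with the level that keeps the basis set and replaces the functional: from B3LYP-D3(BJ)/def2-SVP to B3LYP/def2-SVP//B3LYP-D3(BJ)/def2-SVP the barrier, counted from the separated molecules, rises by 6.2 kcal/mol; both barriers are in electronic energy in the gas phase. Now the level that keeps the functional and replaces the basis set: from B3LYP-D3(BJ)/def2-SVP to B3LYP-D3(BJ)/6-31G(d)//B3LYP-D3(BJ)/def2-SVP the barrier, counted from the separated molecules, falls by 2.0 kcal/mol; both barriers are in electronic energy in the gas phase. Then both change at once: from B3LYP-D3(BJ)/def2-SVP to ωB97M-V/def2-TZVP//B3LYP-D3(BJ)/def2-SVP the barrier, counted from the separated molecules, rises by 7.1 kcal/mol; both barriers are in electronic energy in the gas phase. I turn to the last functional, on two basis sets in turn: from B3LYP-D3(BJ)/def2-SVP to ωB97X-D/6-311+G(d,p)//B3LYP-D3(BJ)/def2-SVP the barrier, counted from the separated molecules, rises by 5.6 kcal/mol; both barriers are in electronic energy in the gas phase. On its second basis set, from B3LYP-D3(BJ)/def2-SVP to ωB97X-D/def2-TZVP//B3LYP-D3(BJ)/def2-SVP the barrier, counted from the separated molecules, rises by 8.3 kcal/mol; both barriers are in electronic energy in the gas phase.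

Now the barriers themselves, in that same order. Level after level on the same structures (the saddle point and the minima on both sides, from B3LYP-D3(BJ)/def2-SVP), the barrier in electronic energy above the separated molecules in the gas phase reads 11.2 kcal/mol at B3LYP-D3(BJ)/def2-SVP, 17.4 kcal/mol at B3LYP/def2-SVP, 9.2 kcal/mol at B3LYP-D3(BJ)/6-31G(d), 18.3 kcal/mol at ωB97M-V/def2-TZVP, 16.8 kcal/mol at ωB97X-D/6-311+G(d,p) and 19.5 kcal/mol at ωB97X-D/def2-TZVP.

Then the product. The step ends with a reaction energy that comes to -29.2 kcal/mol in electronic energy between the separate, relaxed molecules of the two sides at B3LYP-D3(BJ)/def2-SVP in the gas phase. The same question at the next two levels brings a reaction energy that comes to -21.9 kcal/mol in electronic energy between the separate, relaxed molecules of the two sides at B3LYP/def2-SVP//B3LYP-D3(BJ)/def2-SVP in the gas phase and a reaction energy that comes to -31.9 kcal/mol in electronic energy between the separate, relaxed molecules of the two sides at B3LYP-D3(BJ)/6-31G(d)//B3LYP-D3(BJ)/def2-SVP in the gas phase. Next come a reaction energy that comes to -32.5 kcal/mol in electronic energy between the separate, relaxed molecules of the two sides at ωB97M-V/def2-TZVP//B3LYP-D3(BJ)/def2-SVP in the gas phase and a reaction energy that comes to -33.2 kcal/mol in electronic energy between the separate, relaxed molecules of the two sides at ωB97X-D/6-311+G(d,p)//B3LYP-D3(BJ)/def2-SVP in the gas phase. Last comes a reaction energy that comes to -29.7 kcal/mol in electronic energy between the separate, relaxed molecules of the two sides at ωB97X-D/def2-TZVP//B3LYP-D3(BJ)/def2-SVP in the gas phase.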